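The forecaster thought first of the ring in `C[n:6]1[n:8][n:9][c:3](-c2ccc(-c3ccccc3F)o2)[n:4]1>>C[N-:6][N+:4]#[C:3]c1ccc(-c2ccccc2F)o1.[N:8]#[N:9]`. That ring has five atoms, four of them nitrogen. N6 bears the methyl group, and C3 bears a furan ring that carries a fluorophenyl group.

The step drawn here, read from left to right, is a loss of dinitrogen from a 2,5-disubstituted tetrazole to a nitrile imine.

Two bonds break as drawn, C3-N9 and N6-N8. N8 and N9 leave as dinitrogen. N6, N4 and C3 remain as a chain, with a negative formal charge on N6 and a positive one on N4.

How high should the barrier be? The forecaster reasoned that the ring would have to surrender its stabilisation before the triple bond of dinitrogen and the cumulated bonding of the other fragment could pay it back. It argued that the furan ring would delocalize the charge separation and lower the barrier somewhat. It also thought that this ring would need strong heating to fragment, and it reasoned its way from there to a figure for the barrier.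

Which ring bond should stretch further? The forecaster reasoned that the carbon-nitrogen bond would be the more advanced in breaking. It thought the aryl group would stabilise charge at carbon, so C3-N9 should be the longer of the two at the transition state, while N6-N8 should stay shorter.

Where on the path should the transition state stand? The forecaster pictured both ring bonds as partly broken and the dinitrogen unit as nearly formed, and it concluded that the transition state would be central.

How long are the two ring bonds in the calculation? The reactant ring has C3-N9 measuring 1.36 Å at the reactant end of the path and N6-N8 measuring 1.33 Å. Stretching the first of these, the optimised structure arrives at C3-N9 measuring 1.81 Å at the transition state. The forecast of 2.15 Å for C3-N9 was 0.34 Å too long. The second ring bond comes out as N6-N8 measuring 2.11 Å. The forecast of 1.85 Å for N6-N8 was 0.26 Å too short.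

Does one saddle point carry the whole step? The path has a single stage. The structure at the top has a single imaginary frequency of 428i cm-1, and of the stretching of the two breaking bonds in the imaginary mode, C3-N9 makes up 77%.

How high is the climb to that structure, and where does the path end? What follows is electronic energy at B3LYP-D3(BJ)/def2-SVP in the gas phase wherever nothing else is named, with each barrier counted from the minimum at the reactant end of the path. For the step as a whole the calculation has a reaction energy in electronic energy between the minima at the two ends of the path at B3LYP-D3(BJ)/def2-SVP in the gas phase that comes to 21.6 kcal/mol. Single-point treatments of the same structures open the comparison of barriers, beginning with a barrier of 41.9 kcal/mol in electronic energy above the minimum at the reactant end of the path at B3LYP-D3(BJ)/6-31G(d)//B3LYP-D3(BJ)/def2-SVP in the gas phase. A different functional with a triple-zeta basis gives a barrier of 50.6 kcal/mol in electronic energy above the minimum at the reactant end of the path at M06-2X/def2-TZVP//B3LYP-D3(BJ)/def2-SVP in the gas phase. Next comes a barrier of 51.1 kcal/mol in electronic energy above the minimum at the reactant end of the path at ωB97X-D/6-311+G(d,p)//B3LYP-D3(BJ)/def2-SVP in the gas phase. The reference figure for this step is a barrier of 43.6 kcal/mol in electronic energy above the minimum at the reactant end of the path at B3LYP-D3(BJ)/def2-SVP in the gas phase. The blind forecast of 41.0 kcal/mol for the barrier in electronic energy above the minimum at the reactant end of the path at B3LYP-D3(BJ)/def2-SVP in the gas phase was 2.6 kcal/mol too low.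

How far have the bonds come at the top of the climb? The charges are IAO charges and the bond orders are of Wiberg's kind, in the IAO basis. The two breaking bonds appear as C3-N9 with a bond order of 0.53 at the transition state and N6-N8 with a bond order of 0.36. The bonds that stay in the two fragments stand as C3-N4 with a bond order of 1.81, N8-N9 with a bond order of 2.49 and N4-N6 with a bond order of 1.43. Charge shifts along the way too, with 0.15 e on N6 at the reactant end of the path and -0.15 e on N6 at the transition state. C3-N9 has covered 61% of the way to its product bond order, and N6-N8 has covered 73% of the way to its product bond order. On average the two breaking bonds stand at 67% of their change in bond order. The blind forecast that the transition state would be central does not hold: the saddle point is late.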